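Start at the reacting end of `[N-:7]=[N+:3]=[CH:8][C:6](=O)[CH2:5]Cc1ccc(F)cc1`. C8 carries one hydrogen and the diazo group. N3 is the central nitrogen of that group, bonded to C8 and drawn with a positive charge, and N7 is the terminal nitrogen, drawn with a negative charge. C8 is also joined to C6, the carbonyl carbon, which holds its oxygen through a double bond. The other neighbour of C6 is C5, a methylene carbon with two hydrogens. C5 is joined to a second methylene carbon, which carries no label and has the aromatic ring on it. That ring is a para-fluorophenyl group, a six-membered ring with the fluorine para to the chain. So two methylene carbons stand between the carbonyl carbon and the ring.

Now the changes at these atoms. C5 moves across from C6 to C8: C5-C8 forms, C5-C6 breaks and C8-N3 breaks. C6-C8 rises to a double bond. N3 and N7 leave as dinitrogen, `N#N`, and the drawing of that molecule has a triple bond between them. What remains is the ketene `O=[C:6]=[CH:8][CH2:5]Cc1ccc(F)cc1`. In it, C6 keeps its oxygen and has C8 as its one other neighbour, with a double bond on each side. C8 keeps its hydrogen and now holds C5. C5 still has its two hydrogens and is still joined to the second methylene carbon, and the para-fluorophenyl group stays on that carbon as it was, fluorine included. The whole chain has therefore changed its point of attachment, from C6 to C8, and the nitrogen atoms are gone from the organic product.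

For this reaction's class there is a card, counted over 56 reactions that we computed ourselves; as drawn, each is a Wolff rearrangement, and each has a path that joins its two ends; all of them start from a diazoketone in which a primary carbon shifts (Wolff). The level is ωB97M-V/def2-TZVP//B3LYP-D3(BJ)/def2-SVP in the gas phase, the energies are electronic, and a barrier counts from the minimum at the reactant end of the path. From 33.0 kcal/mol to 36.1 kcal/mol run the middle eight tenths of the card's barriers; the median of all is 34.0 kcal/mol. As an estimate for a member left out, the median of the others has a mean absolute error of 1.0 kcal/mol; for 88% of the members it lies within two kcal/mol. Made without this reaction, the estimate is 34.0 kcal/mol. Computed for this reaction itself, the barrier is 32.9 kcal/mol. That lies at the lower edge of the span of the card's middle eight tenths. The estimate missed by 1.1 kcal/mol, too high; that is about as large as the card's mean error of 1.0 kcal/mol. At the saddle point, C5-C8 measures 2.20 Å to 2.24 Å in eight of ten of the card's reactions, 2.22 Å by the card's estimate and 2.22 Å in the calculation; C5-C6 measures 1.59 Å to 1.64 Å in eight of ten of the card's reactions, 1.60 Å by the card's estimate and 1.59 Å in the calculation; C8-N3 measures 2.11 Å to 2.23 Å in eight of ten of the card's reactions, 2.19 Å by the card's estimate and 2.20 Å in the calculation. As judged by how far its bonds have changed, the saddle point is early.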